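Exam question: for the step `C[C:7]([O:1][C@@H:9](c1ccc(C#N)cc1)[CH:4]=[CH2:5])=[NH:6]>>C[C:7](=[O:1])[NH:6][CH2:5]/[CH:4]=[CH:9]\c1ccc(C#N)cc1`, how high is the barrier at each of the three levels of theory used, and what shift separates each level from the level of the geometry?

The ring in which the bonds change holds six atoms at the saddle point, O1, C7, N6, C5, C4 and C9, and its shape there is chair. Now the drawn structures. In the reactant, O1 is joined to C7 and to C9. C7 carries a methyl group and a double bond to N6, and C9 carries the cyanophenyl group and the vinyl unit made of C4 and C5. In the product, N6 is bonded to C5, and O1 stands on C7 alone. N6-C5 forms and O1-C9 breaks in the same step. C7-O1 rises to a double bond, and N6-C7 drops to a single bond. C9-C4 rises to a double bond, and C4-C5 drops to a single bond. The step drawn here, read from left to right, is a [3,3]-sigmatropic rearrangement of an allylic imidate to an amide (the Overman type).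

The saddle point and the minima on both sides were optimised at B3LYP-D3(BJ)/def2-SVP in the gas phase, and B3LYP/6-31G(d) and M06-2X/6-31G(d) are single points on those structures. Three questions stand open. How high is the barrier at the level of the geometry? What do the two single-point levels give for it? What reaction energy comes with each level?

For the energies, unless the sentence names something else, read every energy as electronic energy at B3LYP-D3(BJ)/def2-SVP in the gas phase and every barrier as measured from the reactant at its lowest located minimum. The calculation gives the step a 35.5 kcal/mol barrier in electronic energy above the reactant at its lowest located minimum at B3LYP-D3(BJ)/def2-SVP in the gas phase. The first single point assigns the step a 37.4 kcal/mol barrier in electronic energy above the reactant at its lowest located minimum at B3LYP/6-31G(d)//B3LYP-D3(BJ)/def2-SVP in the gas phase. The second single point assigns it a 42.6 kcal/mol barrier in electronic energy above the reactant at its lowest located minimum at M06-2X/6-31G(d)//B3LYP-D3(BJ)/def2-SVP in the gas phase.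

Now the two ends of the step, the imidate and the amide. Their optimised structures carry a reaction energy of -21.7 kcal/mol in electronic energy between the reactant and the product, each at its lowest located minimum at B3LYP-D3(BJ)/def2-SVP in the gas phase. The first single point yields a reaction energy of -21.0 kcal/mol in electronic energy between the reactant and the product, each at its lowest located minimum at B3LYP/6-31G(d)//B3LYP-D3(BJ)/def2-SVP in the gas phase. The second single point yields a reaction energy of -17.6 kcal/mol in electronic energy between the reactant and the product, each at its lowest located minimum at M06-2X/6-31G(d)//B3LYP-D3(BJ)/def2-SVP in the gas phase.

That leaves the shifts against the level of the geometry, in the same order. Going from B3LYP-D3(BJ)/def2-SVP to B3LYP/6-31G(d)//B3LYP-D3(BJ)/def2-SVP, in electronic energy in the gas phase, raises the barrier, counted from the reactant at its lowest located minimum, by 1.9 kcal/mol. For the second single point, going from B3LYP-D3(BJ)/def2-SVP to M06-2X/6-31G(d)//B3LYP-D3(BJ)/def2-SVP, in electronic energy in the gas phase, raises the barrier, counted from the reactant at its lowest located minimum, by 7.1 kcal/mol.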